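`c1ccc(/[CH:9]=[CH:6]/[CH2:4][SiH3:7])cc1>>c1ccc([C@H:9]([SiH3:7])[CH:6]=[CH2:4])cc1`

`Cl/[CH:9]=[CH:6]/[CH2:4][SiH3:7]>>Cl[C@@H:9]([SiH3:7])[CH:6]=[CH2:4]`

As drawn, from left to right, either reaction is a 1,3-silyl shift of an allylsilane.

The phenyl member and the chloro member share one skeleton: a three-carbon chain of C4, C6 and C9 with a silyl group, centred on Si7, bonded to the methylene carbon C4. In both reactants the chain has its double bond between C6 and C9, and the drawing places C4 and the group on C9 trans across it. Si7-C9 forms and Si7-C4 breaks, so the silyl group passes from one end of the chain to the other. In the same step C4-C6 rises to a double bond and C6-C9 drops to a single bond. The one group that is changed is the substituent on C9: a phenyl ring joined through one of its carbons in the phenyl member, a chlorine atom in the chloro member. It sits directly on a reacting atom, the carbon that takes up the silyl group. Each product is a terminal alkene with a methylene end at C4. Its C9 is a stereocentre bearing hydrogen, the silyl group, the vinyl group and the phenyl ring or the chlorine atom.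

The two barriers have the same kind of zero: the reactant at its lowest located minimum; at 1.0 kcal/mol or less a gap counts as too close to call; every barrier below is an electronic energy in the gas phase; one set of geometries, from B3LYP-D3(BJ)/def2-SVP, serves both levels. At B3LYP/def2-SVP the barrier is 50.3 kcal/mol for the phenyl member and 53.5 kcal/mol for the chloro member; the gap is 3.2 kcal/mol, and the lower barrier is the phenyl member's. For the phenyl member the barrier at B3LYP-D3(BJ)/def2-SVP is 48.2 kcal/mol, for the chloro member it is 52.1 kcal/mol: the two lie 3.9 kcal/mol apart, and the phenyl member has the lower barrier. With the change of level the phenyl member's barrier moves by -2.1 kcal/mol and the chloro member's by -1.4 kcal/mol; the chloro member's barrier less the phenyl member's makes a gap of +3.2 kcal/mol before the change and of +3.9 kcal/mol after, a move of 0.7 kcal/mol. Among 245 counted pairs that 186 reactions of the class form, a gap moves by 0.4 kcal/mol in the median where a barrier moves by 2.0 kcal/mol (sizes alone), and by 0.8 kcal/mol or less in eight pairs of ten; of the 158 pairs whose gap is called at B3LYP/def2-SVP, the order at B3LYP-D3(BJ)/def2-SVP is the same in 145, the reverse in none and too close to call in 13; the count takes in this pair too. Where a further pair of the class comes in, the gap at B3LYP/def2-SVP stands for the gap at B3LYP-D3(BJ)/def2-SVP, give or take 0.8 kcal/mol in eight cases of ten; the barriers themselves move at least twice as far: 2.0 kcal/mol in the median against 0.4 kcal/mol; what is counted is what the change of level does to a pair's gap, not the error of either level. Worked on this pair: a move of 0.7 kcal/mol, within the allowance of 0.8 kcal/mol; the order of the two holds, with the phenyl member the lower at B3LYP/def2-SVP as at B3LYP-D3(BJ)/def2-SVP.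

How often such an estimate holds was counted on some computed cases of the class; for further cases it may hold less often.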